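`C[C:9]#[N+:8][N-:6]c1ccccc1.CCO[C:7]#[CH:3]`

C9-C3 and N6-C7 are the two bonds to be made in `C[C:9]#[N+:8][N-:6]c1ccccc1.CCO[C:7]#[CH:3]>>CCO[c:7]1[n:6](-c2ccccc2)[n:8][c:9](C)[cH:3]1`.

The step drawn here, read from left to right, is a 1,3-dipolar cycloaddition of a nitrile imine to an alkyne.

The left side holds two molecules. The first, `C[C:9]#[N+:8][N-:6]c1ccccc1`, is the nitrile imine: a methyl group stands on C9, C9 is triple-bonded to N8, N8 is bonded to N6, and N6 carries a phenyl group. As drawn, N8 has the formal positive charge and N6 the formal negative charge. The second, `[CH:3]#[C:7]OCC`, is the alkyne: C7 and C3 share a triple bond, C7 carries an ethoxy group through its oxygen, and C3 is the terminal carbon, with one hydrogen. The right side holds one molecule, `CCO[c:7]1[cH:3][c:9](C)[n:8][n:6]1-c1ccccc1`, a pyrazole with no formal charges. Its five ring atoms, in order, are N6, N8, C9, C3 and C7, and N8 carries no substituent. The new bond C9-C3 joins the methyl-bearing carbon of the nitrile imine to the hydrogen-bearing end of the alkyne. The new bond N6-C7 joins the phenyl-bearing nitrogen to the ethoxy-bearing carbon. The opposite pairing, with C7 joined to C9 and C3 joined to N6, is a different product and is not the one drawn here. The drawing has no bond that breaks outright: the triple bonds C9-N8 and C3-C7 of the left side both appear as bonds of the ring on the right.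

Electronic energies in the gas phase are used throughout; both levels are run on one set of geometries, from B3LYP-D3(BJ)/def2-SVP; a reaction energy is the difference between the separate, relaxed molecules of the two sides. From M06-2X/def2-TZVP to ωB97M-V/def2-TZVP this step's reaction energy goes from -110.8 kcal/mol to -116.7 kcal/mol: a shift of -5.9 kcal/mol. In this class, with 384 steps counted, the shift has a median of -4.0 kcal/mol, eight of ten from -5.1 kcal/mol to -3.1 kcal/mol; this step, one of those counted, lies under that span. As to a further step of the class, the reaction energy at ωB97M-V/def2-TZVP is estimated as the one at M06-2X/def2-TZVP less 4.0 kcal/mol; the margin is 1.1 kcal/mol, as far as that span reaches from the median; what the margin covers is the shift's spread among the counted steps, not the error of either level. Applied to this step, the rule turns -110.8 kcal/mol into -114.8 kcal/mol (less 4.0 kcal/mol); the calculation at ωB97M-V/def2-TZVP has -116.7 kcal/mol; 1.9 kcal/mol apart, outside the margin.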